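Which bonds have to be made and broken in `CS[C:3]([O:2][CH2:5][C:8]([Si](C)(C)C)=[CH2:9])=[S:7]>>CS[C:3](=[O:2])[S:7][CH2:9][C:8]([Si](C)(C)C)=[CH2:5]`? S7-C9 has to form and O2-C5 has to break. The step drawn here, read from left to right, is a concerted [3,3] rearrangement of an O-allylic thiono compound to the S-allylic thiolo compound. What do you find in the reactant? C3 is a thiocarbonyl carbon: it bears a double bond to S7, a single bond to O2 and a methylthio group. O2 is joined to C5, a methylene carbon, and C5 is bonded to C8. C8 carries a trimethylsilyl group and a double bond to C9, a methylene end. You can read C5, C8 and C9 as the three-carbon allylic unit, with C8 in its middle, and O2, C3 and S7 as the three-atom unit that holds the two heteroatoms. Where do these atoms stand at the saddle point? The reacting atoms form a ring of six atoms there, and its shape is a boat. And what is new in the product? C9 is now a methylene carbon bonded to S7, and C3 is a carbonyl carbon. C3-O2 rises to a double bond and S7-C3 drops to a single bond. C5-C8 rises to a double bond, which makes C5 the methylene end, and C8-C9 drops to a single bond. Barriers from the reactant at its lowest located minimum, in electronic energy, in the gas phase, on geometries optimised at B3LYP-D3(BJ)/def2-SVP. The barrier of this step: 31.8 kcal/mol at M06-2X/def2-TZVP; 30.4 kcal/mol at ωB97M-V/def2-TZVP; the move, -1.4 kcal/mol. The 201 steps of its class computed alike show -1.1 kcal/mol in the median for that change, eight of ten between -1.5 kcal/mol and -0.6 kcal/mol: this step lies inside that span. The rule to carry over to a next step of this class computed alike: barrier at M06-2X/def2-TZVP plus the class's median gives the barrier at ωB97M-V/def2-TZVP, within 0.5 kcal/mol for eight of ten or more of the steps counted. This step's own barriers, 31.8 kcal/mol at M06-2X/def2-TZVP and 30.4 kcal/mol at ωB97M-V/def2-TZVP, differ by 1.4 kcal/mol; with the median added the sum reads 30.7 kcal/mol and misses by 0.3 kcal/mol: within the allowance. The 201 steps counted include this step.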